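In the diazo compound `COC(=O)[C:4](C#N)=[N+:6]=[N-:5]` the carbon C4 carries a methyl ester group and a cyano group and is joined to N6, the inner nitrogen with the formal positive charge. N5 is the terminal nitrogen and bears the formal negative charge. In the alkene `O=C[CH:9]=[CH2:7]` the carbon C9 carries the aldehyde group, and C7 is an unsubstituted methylene end. The product `COC(=O)[C@@:4]1(C#N)[N:6]=[N:5][CH2:7][C@@H:9]1C=O` contains a ring of five atoms as drawn, made up of C4, N6, N5, C7 and C9. Reading the two sides against each other gives the bonds that change. C4-C9 forms, and this bond links the two substituted carbons. N5-C7 forms, and this bond links the terminal nitrogen to the methylene end. C4-N6 drops to a single bond, and C9-C7 drops to a single bond. In the product the double bond of the ring lies between the two nitrogen atoms, and both C4 and C9 are stereocentres. At the transition state the reacting atoms form a ring of five atoms.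

Three things remain open once the structures have been read. In how many stages do the bonds change along the path? Where on the path does the transition state lie? How high is the barrier?

Two conventions are needed for what comes next. For the energies, barriers are counted from the complex of the two partners; unless something else is named they are given in electronic energy, in the gas phase, at B3LYP-D3(BJ)/def2-SVP. For the bonds, bond orders are Wiberg bond orders in the IAO basis.

On the number of stages the computed path is plain: along the path the bonds change in one stage. The path can then be walked from the reactant end, with attention on the two contacts that close the ring. On the reactant side of the summit, at 27% of the stretch of the path in which the bonds change the electronic energy at B3LYP-D3(BJ)/def2-SVP in the gas phase is 20.9 kcal/mol above the complex of the two partners, with C4-C9 at 2.48 Å (bond order 0.14), N5-C7 at 2.20 Å (0.23).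

The next thing to locate is the summit itself. According to the calculation, the transition state comes at 47% of the stretch of the path in which the bonds change. As for its character, judged by how far the bond changes have come, the transition state is central. The height of this saddle point is a 24.7 kcal/mol barrier in electronic energy above the complex of the two partners at B3LYP-D3(BJ)/def2-SVP in the gas phase. A single-point energy on the same geometry gives a 26.7 kcal/mol barrier in electronic energy above the complex of the two partners at ωB97M-V/def2-TZVP//B3LYP-D3(BJ)/def2-SVP in the gas phase.

How far along the path does each of the two new bonds pass the midpoint of its own change? For the bond between the two substituted carbons, C4-C9 reaches half of its change at 60% of the stretch of the path in which the bonds change. For the bond from the terminal nitrogen to the methylene end, N5-C7 reaches half of its change at 48% of that stretch.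

What remains is the product side of the summit, where the same two distances and bond orders are the quantities to look at. There, at 75% of the stretch of the path in which the bonds change the electronic energy at B3LYP-D3(BJ)/def2-SVP in the gas phase is 13.5 kcal/mol above the complex of the two partners, with C4-C9 at 1.99 Å (bond order 0.65), N5-C7 at 1.65 Å (0.85).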